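`CC[C:1]1([C:8](=O)[N:4]=[N+:3]=[N-:6])CCCC1>>CC[C:1]1([N:4]=[C:8]=O)CCCC1.[N:3]#[N:6]`

`O=[C:8]([N:4]=[N+:3]=[N-:6])[C:1]1(C2OCCO2)CCCC1>>[N:6]#[N:3].O=[C:8]=[N:4][C:1]1(C2OCCO2)CCCC1`

One class holds both reactions shown: taken from left to right as drawn, either one is a Curtius rearrangement.

The ethyl member and the 1,3-dioxolan-2-yl member both have a single acyl azide on the left-hand side, built on a five-membered carbon ring. Ring carbon C1 bears the carbonyl carbon C8, and C8 bears the azide chain N4, N3, N6. The right-hand side of each reaction holds two molecules, an isocyanate and dinitrogen. In the isocyanate the ring carbon C1 bears N4, and N4 bears C8, which keeps its oxygen. The dinitrogen consists of N3 and N6.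

The right-hand side has one new bond, C1-N4, which forms. C1-C8 breaks, and N4-N3 breaks. C8-N4 rises to a double bond, and N3-N6 is drawn as a triple bond on the right-hand side. These changes stand at the same labelled atoms in both members.

The one group that differs stands on C1. In the ethyl member it is an ethyl group. In the 1,3-dioxolan-2-yl member it is a five-membered ring of three carbons and two oxygens, joined to C1 through the carbon between the two oxygens. On the left-hand side C1 carries this group beside C8, and on the right-hand side beside N4. On each side the group stands directly on an atom whose bonds change.

A reaction energy is, for both members, the difference between the separate, relaxed molecules of the two sides, left-hand side subtracted from right-hand side; reactants and products keep their gas-phase structures, and the solvent model is applied to these in a single-point calculation; the reaction energies compared are electronic ones, from the single level B3LYP-D3(BJ)/def2-SVP; which member has the lower, that is the more negative, reaction energy is said only for differences above 1.0 kcal/mol.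

In the gas phase the ethyl member shows a reaction energy of -45.8 kcal/mol, the 1,3-dioxolan-2-yl member one of -47.4 kcal/mol: the 1,3-dioxolan-2-yl member is lower in reaction energy by 1.6 kcal/mol.

The reaction energies in a conductor-like polarizable continuum model of toluene are -45.6 kcal/mol (the ethyl member) and -47.0 kcal/mol (the 1,3-dioxolan-2-yl member); the two differ by 1.4 kcal/mol, with the 1,3-dioxolan-2-yl member the lower.

On paper, the 1,3-dioxolan-2-yl member's reaction forwards and the ethyl member's backwards add up to an exchange, whose energy is the 1,3-dioxolan-2-yl member's reaction energy less the ethyl member's.

Between the gas phase and the conductor-like model of toluene the shifts in reaction energy are +0.2 kcal/mol for the ethyl member, +0.4 kcal/mol for the 1,3-dioxolan-2-yl member; that takes the difference from -1.6 kcal/mol to -1.4 kcal/mol: a change of 0.2 kcal/mol.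

The count for this class covers 297 pairs built from 203 reactions: this change of medium shifts a reaction energy by 0.3 kcal/mol and the difference within a pair by 0.2 kcal/mol, median sizes; in eight pairs out of ten the difference changes by at most 0.5 kcal/mol; 148 pairs can be ranked in the gas phase, and in the conductor-like model of toluene the ranking is unchanged in 139, reversed in none and lost, as too close, in 9; this pair was itself counted.

If the pair is a new one of this class, take the difference in the conductor-like model of toluene to be its value in the gas phase: within 0.5 kcal/mol of that value eight times out of ten; of the 148 ranked pairs the ranking survives in 139; for a single reaction energy the median shift is 0.3 kcal/mol, above the difference's 0.2 kcal/mol yet under two times that; agreement between the two settings is counted; the accuracy of the continuum model is a separate matter.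

This pair: a change of 0.2 kcal/mol in the difference, within the 0.5 kcal/mol that covers eight pairs in ten; the ranking is the same both times: the 1,3-dioxolan-2-yl member lies lower in the gas phase and in the conductor-like model of toluene.

How often such an estimate holds was counted on some computed cases of the class; for further cases it may hold less often.

On the same geometries the more reliable ωB97M-V/def2-TZVP gives gas-phase reaction energies of -55.3 kcal/mol for the ethyl member and -56.8 kcal/mol for the 1,3-dioxolan-2-yl member.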